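The two partners are `COCc1ccc[n:8]c1` and `[Br:6][CH:5]1CCC1`. The first is a six-membered ring holding one nitrogen atom, with a methoxymethyl group on one of its ring carbons. The second is a four-membered carbon ring with one bromine atom on it. N8 bears no substituent of its own, and both of its ring neighbours carry hydrogen; on one side the methoxymethyl group stands one ring atom further along. C5 carries Br6 and one hydrogen, and its two remaining bonds lie in the ring.

The step as drawn is `COCc1ccc[n:8]c1.C1C[CH:5]([Br:6])C1>>COCc1ccc[n+:8]([CH:5]2CCC2)c1.[Br-:6]`. The bond N8-C5 forms and the bond C5-Br6 breaks, and the product side has a positively charged N8 beside a free bromide anion. As drawn, from left to right, this step is a Menshutkin-type alkylation of an azine at nitrogen by an alkyl halide.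

The forecaster reasoned that backside attack at the secondary carbon C5 would be slower than at a primary one. It expected the four-membered ring to add cost at the transition state. The forecaster thought the methoxymethyl group would lower the nucleophilicity of N8 slightly. The forecaster expected bromide, as a good leaving group, to keep the barrier from being excessive. For the other end of the step, the forecaster expected a negative reaction energy in the polar continuum. It reasoned that the new nitrogen-carbon bond and the solvated ions would compensate for the lost carbon-bromine bond.

Barriers are counted from the separated molecules; unless something else is named they are given in electronic energy, in a conductor-like polarizable continuum model of acetonitrile, at ωB97M-V/def2-TZVP//B3LYP-D3(BJ)/ma-def2-SVP (with p functions on hydrogen); the geometries were optimised in that medium too. The calculation finds a barrier of 20.9 kcal/mol in electronic energy above the separated molecules at ωB97M-V/def2-TZVP//B3LYP-D3(BJ)/ma-def2-SVP (with p functions on hydrogen) in a conductor-like polarizable continuum model of acetonitrile. The blind forecast of 26.0 kcal/mol for the barrier in electronic energy above the separated molecules at ωB97M-V/def2-TZVP//B3LYP-D3(BJ)/ma-def2-SVP (with p functions on hydrogen) in a conductor-like polarizable continuum model of acetonitrile lies 5.1 kcal/mol over the calculated value.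

The same saddle point carries other numbers, one for each kind of energy. Zero-point energy comes next, and with it the step stands at a barrier of 20.6 kcal/mol in electronic energy with zero-point energy above the separated molecules at ωB97M-V/def2-TZVP//B3LYP-D3(BJ)/ma-def2-SVP (with p functions on hydrogen) in a conductor-like polarizable continuum model of acetonitrile. The enthalpy of activation is the heat content of the saddle point minus that of the separated molecules, with zero-point and thermal motion counted in. For this quantity the computed value is a barrier of 21.0 kcal/mol in enthalpy above the separated molecules at ωB97M-V/def2-TZVP//B3LYP-D3(BJ)/ma-def2-SVP (with p functions on hydrogen) in a conductor-like polarizable continuum model of acetonitrile.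

Free energy follows, first with harmonic vibrations, where the step has a barrier of 31.0 kcal/mol in free energy (harmonic, 1 atm) above the separated molecules at ωB97M-V/def2-TZVP//B3LYP-D3(BJ)/ma-def2-SVP (with p functions on hydrogen) in a conductor-like polarizable continuum model of acetonitrile. Going from electronic energy to free energy (harmonic, 1 atm) at B3LYP-D3(BJ)/ma-def2-SVP (with p functions on hydrogen) in a conductor-like polarizable continuum model of acetonitrile raises the barrier, counted from the separated molecules, by 10.1 kcal/mol. Treating the low modes after Grimme leads to a barrier of 33.0 kcal/mol in free energy (low modes after Grimme, 1 atm) above the separated molecules at ωB97M-V/def2-TZVP//B3LYP-D3(BJ)/ma-def2-SVP (with p functions on hydrogen) in a conductor-like polarizable continuum model of acetonitrile. The change of standard state is the remaining setting, and for harmonic vibrations it brings a barrier of 29.1 kcal/mol in free energy (harmonic, 1 M) above the separated molecules at ωB97M-V/def2-TZVP//B3LYP-D3(BJ)/ma-def2-SVP (with p functions on hydrogen) in a conductor-like polarizable continuum model of acetonitrile. With the low modes after Grimme, the same change brings a barrier of 31.1 kcal/mol in free energy (low modes after Grimme, 1 M) above the separated molecules at ωB97M-V/def2-TZVP//B3LYP-D3(BJ)/ma-def2-SVP (with p functions on hydrogen) in a conductor-like polarizable continuum model of acetonitrile. Going from electronic energy to free energy (low modes after Grimme, 1 M) at B3LYP-D3(BJ)/ma-def2-SVP (with p functions on hydrogen) in a conductor-like polarizable continuum model of acetonitrile raises the barrier, counted from the separated molecules, by 10.2 kcal/mol.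

The step leads on to its products. It has a reaction energy in electronic energy between the separate, relaxed molecules of the two sides at ωB97M-V/def2-TZVP//B3LYP-D3(BJ)/ma-def2-SVP (with p functions on hydrogen) in a conductor-like polarizable continuum model of acetonitrile that comes to -18.3 kcal/mol. The blind forecast of -6.0 kcal/mol for the reaction energy in electronic energy between the separate, relaxed molecules of the two sides at ωB97M-V/def2-TZVP//B3LYP-D3(BJ)/ma-def2-SVP (with p functions on hydrogen) in a conductor-like polarizable continuum model of acetonitrile lies 12.3 kcal/mol over the calculated value. The path closes with a reaction energy in electronic energy between the minima at the two ends of the path at ωB97M-V/def2-TZVP//B3LYP-D3(BJ)/ma-def2-SVP (with p functions on hydrogen) in a conductor-like polarizable continuum model of acetonitrile that comes to -18.9 kcal/mol. The same path shows a reaction energy in electronic energy between the minima at the two ends of the path at B3LYP-D3(BJ)/ma-def2-SVP (with p functions on hydrogen) in a conductor-like polarizable continuum model of acetonitrile that comes to -22.5 kcal/mol.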